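What barrier and what transition-state bond lengths belong to the step `CCC[NH2+:8][C@@]([O-:6])(OCC(F)(F)F)c1c(C)nc([nH]c1=O)-c1cc(C#N)c(OCC(C)=C)cc1.[O:10]=[c:5]1cccc[nH:7]1>>O(CC(F)(F)F)[C@@](c1c(nc(-c2cc(c(OCC(C)=C)cc2)C#N)[nH]c1=O)C)([NH:8]CCC)[OH:6].[n:7]1[c:5]([OH:10])cccc1`?

The forecaster pictured the pyridone as a bifunctional shuttle that would serve both charged ends of the substrate at once. In the substrate the central carbon bears O6 with its negative charge and N8 with its positive charge, and N8 carries H8. In the pyridone N7 carries H7 and C5 carries O10. In the products O6 carries the former H7 and O10 carries the former H8. Between these structures O6-H7 and H8-O10 form, while N8-H8 and N7-H7 break. The step is a proton relay via 2-pyridone that turns a zwitterionic tetrahedral adduct into the neutral one.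

The forecaster argued that charge separation across atoms on the same carbon would be very costly in the gas phase. The forecaster judged that the trifluoroethoxy group and the pyrimidinone ring would soften the oxyanion only a little. The oxyanion should be a strong base, and the ammonium proton should be quite acidic. Neutralising both charges should release much energy, even after the price of the pyridone's tautomer preference. The forecaster concluded that the step should be strongly downhill, and that this should keep the barrier down. It reasoned that H7 should move before H8 because the oxyanion should offer the strongest driving force. The forecaster expected H8 to come off N8 as anion character developed on O10. The transition state should therefore have H7 near the middle of the gap between N7 and O6. The forecaster thought that a downhill step should be somewhat early, and that the short gap should keep H7 close to the centre. So H7 was expected to stand a little closer to N7 than to O6.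

Now the energies. The origin of both energies and geometries is OrbMol v2, which is a neural network potential. Values are gas-phase electronic energy, counted from the path's first minimum; in that minimum the molecules form a single complex. The computation gives a -1.3 kcal/mol reaction energy between the two end minima, the products lying together as one complex. At this level and between these minima, the step is less downhill than the forecaster expected. The step has a 3.7 kcal/mol barrier. The blind forecast of 3.0 kcal/mol for the barrier was 0.7 kcal/mol too low. A single arrangement and conformer of the partners was followed, and a lower one is not ruled out.

Now the bonds to H8. The reactant side has an N8-H8 distance of 1.04 Å in the path's first minimum. The saddle point has N8-H8 measuring 1.09 Å at the saddle, beside H8-O10 measuring 1.51 Å at the transition state. The product side has H8-O10 at 1.00 Å at the path's end. The bond orders are Wiberg values, by GFN2-xTB. The saddle point carries a bond order of 0.71 for N8-H8 in the transition structure and a bond order of 0.18 for H8-O10. The same structure has a bond order of 1.38 for O10-C5.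

Now the bonds to H7. The reactant side has N7-H7 at 1.06 Å in the path's first minimum. The saddle point has N7-H7 measuring 1.38 Å at the saddle point. The forecast of 1.22 Å for N7-H7 turned out 0.16 Å too short. The saddle point carries a bond order of 0.33 for N7-H7 and a bond order of 0.53 for O6-H7. The product side has O6-H7 at 0.99 Å at the product end of the path. The saddle point has O6-H7 of length 1.13 Å in the transition structure. The forecast of 1.30 Å for O6-H7 came out 0.17 Å too long. The potential was trained to match ωB97M-V with def2-TZVPD. The energy of the saddle point was lowered by three tenths of a kcal/mol, a shift fitted to DFT on related steps. Electronic energies contain no zero-point energy, while a hydrogen moves in this step. A hydrogen bond that is not drawn joins a hydrogen on nitrogen of the substrate to a carbonyl oxygen of the substrate at the start and at the transition state.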